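In `CC(C)[N:8]=[N+:2]=[N-:4].FC(F)(F)C[C:5]#[CH:3]>>CC(C)[n:8]1[n:2][n:4][cH:3][c:5]1CC(F)(F)F` the reacting atoms carry unequal neighbours. The azide `CC(C)[N:8]=[N+:2]=[N-:4]` has its isopropyl group on N8, while N4, at the other end of the azide chain, carries no group. In the alkyne `[CH:3]#[C:5]CC(F)(F)F` the terminal carbon C3 bears a hydrogen and the internal carbon C5 bears a methylene group, and that methylene carries the trifluoromethyl group. Two bonds form, N8-C5 and N4-C3, and the product `CC(C)n1nncc1CC(F)(F)F` has a five-membered triazole ring with the isopropyl group and the substituted methylene on neighbouring ring atoms.

All four members share this azide and these two new bonds. They differ only in what the methylene carries, so the varied group stands one atom away from C5 and is bonded to none of the reacting atoms. Three members carry fluorine. In `C#CCC(F)F` the difluoromethyl group joins the methylene through carbon, as the trifluoromethyl group does, and in `C#CCOC(F)(F)F` the trifluoromethoxy group joins it through oxygen. The fourth alkyne, `C#CCc1ncco1`, carries no fluorine; its oxazol-2-yl group is a five-membered ring holding oxygen and nitrogen, joined to the methylene through the ring carbon between them.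

The forecaster reasoned that the azide would donate into the empty orbital of the alkyne. It reasoned that any group draining electron density from the triple bond would lower the barrier, even through the methylene. The forecaster judged that the trifluoromethyl group would pull hardest and take up the least room, and it expected the lowest barrier there; it was mistaken about the size, since the difluoromethyl group is smaller. The forecaster mistakenly thought that the oxygen lone pairs of the trifluoromethoxy group would give a little density back, though the methylene keeps them out of conjugation with the triple bond, and it expected that member just above the trifluoromethyl member. The difluoromethyl group should withdraw less than either of these, and the forecaster expected it next. The oxazol-2-yl ring was expected to withdraw only mildly and to take up the most room, and the forecaster expected the highest barrier for that member.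

Settling this ordering takes energies. Energies are given in electronic energy at ωB97M-V/def2-TZVP//B3LYP-D3(BJ)/def2-SVP in the gas phase and a barrier is counted from the separated molecules, unless something else is named. The blind forecast that the barriers would rise in the order the trifluoromethyl member, the trifluoromethoxy member, the difluoromethyl member and the oxazol-2-yl member does not hold: in rising order of the barrier in electronic energy above the separated molecules at ωB97M-V/def2-TZVP//B3LYP-D3(BJ)/def2-SVP in the gas phase: the trifluoromethoxy member, 16.6 kcal/mol, and the oxazol-2-yl member, 17.1 kcal/mol, about the same; the trifluoromethyl member, 19.0 kcal/mol, and the difluoromethyl member, 19.1 kcal/mol, about the same. Across the four members this amounts to a range of 2.5 kcal/mol between the lowest and the highest value of the barrier in electronic energy above the separated molecules at ωB97M-V/def2-TZVP//B3LYP-D3(BJ)/def2-SVP in the gas phase in the series. A second set of barriers comes with a range of 3.7 kcal/mol between the lowest and the highest value of the barrier in electronic energy above the separated molecules at B3LYP-D3(BJ)/def2-SVP in the gas phase in the series.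

Which other quantity changes from member to member along with the barrier? The reaction energy is the one to ask about now. In rising order of the reaction energy in electronic energy between the separate, relaxed molecules of the two sides at ωB97M-V/def2-TZVP//B3LYP-D3(BJ)/def2-SVP in the gas phase: the trifluoromethoxy member, -77.8 kcal/mol, and the oxazol-2-yl member, -77.4 kcal/mol, about the same; the trifluoromethyl member, -75.8 kcal/mol, and the difluoromethyl member, -75.7 kcal/mol, about the same. Does the reaction energy go along with the barrier here?

Among the four members, in every pair that differs in both, the lower barrier in electronic energy above the separated molecules at ωB97M-V/def2-TZVP//B3LYP-D3(BJ)/def2-SVP in the gas phase goes with the lower reaction energy between the separate, relaxed molecules of the two sides.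

Now the two new bonds at the transition state. N8-C5 at the transition state of the trifluoromethoxy member, 2.21 Å, is longer than N4-C3, 2.13 Å, and N8-C5 at the transition state of the difluoromethyl member, 2.21 Å, is longer than N4-C3, 2.14 Å. N4-C3 at the transition state of the trifluoromethyl member, 2.16 Å, is shorter than N8-C5, 2.20 Å, and N4-C3 at the transition state of the oxazol-2-yl member, 2.12 Å, is shorter than N8-C5, 2.22 Å.

For the progress of each bond, the bond orders are of Wiberg's kind, in the IAO basis, at B3LYP-D3(BJ)/def2-SVP. N8-C5 has covered 21% of the way to its product bond order at the transition state of the oxazol-2-yl member, and N4-C3 has covered 24% of the way to its product bond order. N4-C3 and N8-C5 are about equally far along at the transition state of the oxazol-2-yl member. N8-C5 has covered 21% of the way to its product bond order at the transition state of the trifluoromethyl member, and N4-C3 has covered 23% of the way to its product bond order. The transition state is early in all four members.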